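Which bonds have to be made and broken in `CC(=O)O[CH2:5][CH2:3][S@:8](C)=[O:6]>>CC(=O)O[CH:5]=[CH2:3].C[S:8][OH:6]`?

The step drawn here, read from left to right, is a sulfoxide syn elimination.

H5-O6 forms, and H5-C5 and C3-S8 break. H5 passes from C5 to O6, and C3 leaves S8.

What is the reactant? It is an acetate ester of a two-carbon chain. C5 bears H5, a second hydrogen and the ester oxygen; C3 bears two hydrogens and S8. S8 is the stereogenic sulfur of a methyl sulfoxide and carries O6.

What are the products? C5-C3 rises to a double bond in vinyl acetate. The other product is methanesulfenic acid, in which S8 is bonded to its methyl group and to O6, and O6 carries the former H5. The link between S8 and O6 is drawn double in the reactant and single in this acid.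

Each barrier stands above the reactant at its lowest located minimum; the level is B3LYP-D3(BJ)/def2-SVP throughout, and the kind of energy is electronic; no structure was relaxed in a solvent model: each such model acts on the gas-phase geometries as they are.

This step has a barrier of 27.3 kcal/mol in the gas phase and one of 29.2 kcal/mol in a conductor-like polarizable continuum model of acetonitrile; that makes a shift of +1.9 kcal/mol.

Taking the 106 counted steps of the class together, this change of medium moves the barrier by +2.0 kcal/mol in the median; +0.8 kcal/mol to +3.0 kcal/mol covers eight of ten steps; this step, itself counted, lies within that span.

Where a further step of this class comes in, the barrier in the conductor-like model of acetonitrile is estimated as the one in the gas phase plus 2.0 kcal/mol, plus or minus 1.2 kcal/mol, the farthest that the span runs from its median; the margin speaks of the shift alone and leaves open whether the continuum model is right; with 1.2 kcal/mol of margin on 2.0 kcal/mol, eight cases of ten share the sign of the shift, while its size runs from +0.8 kcal/mol to +3.0 kcal/mol.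

Worked through for this step, 27.3 kcal/mol plus 2.0 kcal/mol equals 29.3 kcal/mol; in the conductor-like model of acetonitrile the calculation finds 29.2 kcal/mol, so that 0.1 kcal/mol lies between the two, inside the margin; had nothing been added, 1.9 kcal/mol would lie between the two. B3LYP-D3(BJ)/def2-SVP puts this step's gas-phase barrier too low: on the same geometries ωB97M-V/def2-TZVP gives 39.0 kcal/mol.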